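The forecaster saw two drawn structures, `N[C:1](N)=[C:5](N)C[C:6](=O)[OH:8]` and `N[C:1](N)([OH:8])[C:5]1(N)C[C:6]1=O`, the list of bonds that change, and the name of the method. It saw no energy, no geometry and no bond order.

What do the drawings alone say? C1 carries two amino groups and is doubly bonded to C5, which carries a third amino group and a methylene arm ending in the acid carbon C6. In the product C6-C5 forms, so a three-membered ring closes around C5, the methylene carbon and C6. The hydroxyl oxygen changes its partner: C6-O8 breaks and C1-O8 forms. C1-C5 drops to a single bond. The carbonyl oxygen stays on C6. The four reacting atoms C1, C5, C6 and O8 make up a ring of four at the transition state.

How did the forecaster picture the event? The forecaster reasoned that the amino groups on C1 would push electron density toward C5. It reasoned that C5 would then attack C6 as a nucleophile. Positive charge was expected to build up on C1, and the forecaster thought that the departing hydroxyl oxygen would quench it.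

How high should the climb be? The forecaster argued that an acid's carbon-oxygen bond would have to be given up and that the conjugation of the amino-substituted double bond would be lost. It reasoned that a small-ring ketone would be a costly thing to build. The forecaster thought that the amino groups would help, but it judged that their help could not offset those costs. A barrier above that of ordinary cyclisations was therefore expected.

Where on the path should the saddle point lie? The forecaster expected a product that is poor in energy, and it inferred that the transition state should be late. The ring bond was expected to be partly made there, and the forecaster guessed that the migrating oxygen would stand roughly midway between its two carbons.

What geometry does the calculation find? The saddle point shows C6-C5 at 1.54 Å and C1-O8 at 1.98 Å and C6-O8 at 1.81 Å at the transition state. A word on terms: by bond order is meant the Wiberg bond order in the IAO basis, by charge the IAO charge. On progress, C6-C5 has made 86% of its change in bond order at the transition state, and C1-O8 has made 37% of its change in bond order. For the bond being given up, C6-O8 has made 60% of its change in bond order. As for the sequence, along the path C1-O8 lags behind C6-C5.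

What does the climb cost? On conventions: unless something else is named, an energy here is an electronic energy at B3LYP-D3(BJ)/def2-SVP in the gas phase, and a barrier is counted from the minimum at the reactant end of the path. The calculation gives a barrier of 67.4 kcal/mol in electronic energy above the minimum at the reactant end of the path at B3LYP-D3(BJ)/def2-SVP in the gas phase.

Now the guesses, one at a time. On the height: the blind forecast of 55.0 kcal/mol for the barrier in electronic energy above the minimum at the reactant end of the path at B3LYP-D3(BJ)/def2-SVP in the gas phase came out 12.4 kcal/mol too low. On the ring bond: the blind forecast of 2.00 Å for C6-C5 at the transition state came out 0.46 Å too long. On the new bond to oxygen: the forecast of 2.00 Å for C1-O8 came out 0.02 Å too long, which counts as a hit. On the place of the saddle point: the blind forecast that the transition state would be late holds: the saddle point is late.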